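`C[Se@@:6](=[O:5])[CH:4]1CCC(C=O)(C=O)C[CH2:1]1`

Start with what you can read off the drawing. The ring has six carbons. One ring carbon, C4, carries the selenium atom Se6, and Se6 carries a methyl group and the oxygen O5, drawn with a double bond. The ring neighbour of C4 is C1, and C1 carries the hydrogen H1. Two aldehyde groups share another ring carbon, and one methylene links that carbon to C1. Here is the reaction as drawn: `C[Se@@:6](=[O:5])[CH:4]1CCC(C=O)(C=O)C[CH2:1]1>>C[Se:6][OH:5].O=CC1(C=O)CC[CH:4]=[CH:1]C1`.

The step drawn here, read from left to right, is a selenoxide syn elimination.

Which bonds change? H1-O5 forms, H1-C1 breaks and C4-Se6 breaks, while C1-C4 rises to a double bond and O5-Se6 drops to a single bond. One molecule goes in and two come out.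

What should you expect from these structures? The forecaster reasoned that the polarized selenium-oxygen bond would make the oxygen a good internal base and that the weak carbon-selenium bond would break readily. It expected the two aldehyde groups to act as spectators. The forecaster reasoned that the weak carbon-selenium bond and the selenoxide would be traded for a strong oxygen-hydrogen bond and a new double bond, and that the step would release energy.

Now to the calculation. For what comes next, unless something else is named, barriers are counted from the minimum at the reactant end of the path and given in electronic energy, in the gas phase, at ωB97M-V/def2-TZVP//B3LYP-D3(BJ)/def2-SVP. So how high is the climb? The calculation gives a barrier of 25.1 kcal/mol at ωB97M-V/def2-TZVP//B3LYP-D3(BJ)/def2-SVP in the gas phase, in electronic energy, above the minimum at the reactant end of the path. The blind forecast of 22.0 kcal/mol for the barrier in electronic energy above the minimum at the reactant end of the path at ωB97M-V/def2-TZVP//B3LYP-D3(BJ)/def2-SVP in the gas phase proved 3.1 kcal/mol too low.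

Does that number stay put when you change the kind of energy? With the zero-point term included, the step has a barrier of 21.2 kcal/mol at ωB97M-V/def2-TZVP//B3LYP-D3(BJ)/def2-SVP in the gas phase, in electronic energy with zero-point energy, above the minimum at the reactant end of the path.

What is the enthalpy of activation? It is the heat taken up at constant pressure in going to the saddle point.

For this step you find a barrier of 21.3 kcal/mol at ωB97M-V/def2-TZVP//B3LYP-D3(BJ)/def2-SVP in the gas phase, in enthalpy, above the minimum at the reactant end of the path. Move on to the free energy, and the step shows a barrier of 21.2 kcal/mol at ωB97M-V/def2-TZVP//B3LYP-D3(BJ)/def2-SVP in the gas phase, in free energy (harmonic, 1 M), above the minimum at the reactant end of the path. Treat the low modes differently and you reach a barrier of 21.1 kcal/mol at ωB97M-V/def2-TZVP//B3LYP-D3(BJ)/def2-SVP in the gas phase, in free energy (low modes after Grimme, 1 M), above the minimum at the reactant end of the path.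

What if you keep the geometries and change the method? Here are the levels side by side: with the saddle point and the minima on both sides kept as optimised at B3LYP-D3(BJ)/def2-SVP, the barrier in electronic energy above the minimum at the reactant end of the path in the gas phase comes to 16.5 kcal/mol at B3LYP-D3(BJ)/def2-SVP, 17.4 kcal/mol at B3LYP/6-31G(d), 19.1 kcal/mol at B3LYP-D3(BJ)/def2-TZVP, 24.5 kcal/mol at M06-2X/def2-TZVP and 25.1 kcal/mol at ωB97M-V/def2-TZVP.

And the surroundings? At B3LYP-D3(BJ)/def2-SVP, in electronic energy, a conductor-like polarizable continuum model of acetonitrile in place of the gas phase raises the barrier, counted from the minimum at the reactant end of the path, by 2.5 kcal/mol. Next, at B3LYP-D3(BJ)/def2-SVP, in electronic energy, a conductor-like polarizable continuum model of toluene in place of the gas phase raises the barrier, counted from the minimum at the reactant end of the path, by 1.3 kcal/mol.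

Where does the step lead? The step ends with a reaction energy of -8.8 kcal/mol at ωB97M-V/def2-TZVP//B3LYP-D3(BJ)/def2-SVP in the gas phase, in electronic energy, between the minima at the two ends of the path. The blind forecast of -8.0 kcal/mol for the reaction energy in electronic energy between the minima at the two ends of the path at ωB97M-V/def2-TZVP//B3LYP-D3(BJ)/def2-SVP in the gas phase proved 0.8 kcal/mol too high, which counts as a hit.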